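`[H]/N=[C:4](\[CH:8]=[N:6]\O)[CH3:7]`

A: Start with the groups. C4 carries the methyl carbon C7 and an imine nitrogen. Next to it stands C8, which bears one hydrogen and a double bond to N6, and N6 bears a hydroxyl group. The reaction as drawn is `[H]/N=[C:4](\[CH:8]=[N:6]\O)[CH3:7]>>[H]/N=[C:4]1\[N:6](O)[CH:8]1[CH3:7]`.

B: Which bonds change?

A: C7-C8 forms, C4-N6 forms, C7-C4 breaks, and C8-N6 drops to a single bond. As drawn, the product has a three-membered ring of C4, N6 and C8, and C7 sits on C8.

B: What would one expect from the structures alone?

A: The forecaster reasoned that the lost conjugation and the methyl shift would each add to the barrier. It expected the two bonds at the methyl carbon to change together. The forecaster reasoned that a product with a three-membered ring should lie uphill, and that the transition state should be late. The forecaster pictured two stages, ring closure and then migration.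

B: Where do the energies count from?

A: Barriers are counted from the minimum at the reactant end of the path; unless something else is named they are given in electronic energy, in the gas phase, at B3LYP-D3(BJ)/def2-SVP. Bond orders are Wiberg bond orders in the IAO basis.

B: Where do C7-C8, C4-N6 and C7-C4 stand at the opening of the stretch in which the bonds change?

A: In the calculation, at 1% of the stretch of the path in which the bonds change the electronic energy at B3LYP-D3(BJ)/def2-SVP in the gas phase is 43.0 kcal/mol above the minimum at the reactant end of the path, with C7-C8 at 2.21 Å (bond order 0.05), C4-N6 at 2.32 Å (0.04), C7-C4 at 1.63 Å (0.92).

B: Where does the transition state lie?

A: The transition state comes at 30% of the stretch of the path in which the bonds change.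

B: And judged by the bond changes?

A: The blind forecast that the transition state would be late does not hold: judged by how far the bond changes have come at the transition state, 50% on average (under 40% early, over 60% late), the transition state is central; the per cent of the stretch says where it lies on the way, which is another measure.

B: How high is the transition state?

A: The calculation gives a barrier in electronic energy above the minimum at the reactant end of the path at ωB97M-V/def2-TZVP//B3LYP-D3(BJ)/def2-SVP in the gas phase that comes to 96.2 kcal/mol. Beside it stands a barrier in electronic energy above the minimum at the reactant end of the path at B3LYP-D3(BJ)/def2-SVP in the gas phase that comes to 95.7 kcal/mol. The blind forecast of 62.0 kcal/mol for the barrier in electronic energy above the minimum at the reactant end of the path at B3LYP-D3(BJ)/def2-SVP in the gas phase lies 33.7 kcal/mol under the calculated value.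

B: Do the bonds change together or one after the other?

A: Along the path C4-N6 lags behind C7-C8, and along the path C7-C4 changes before C4-N6. The forecast that ring closure would come before migration does not hold. On C7-C4 and C7-C8, the blind forecast that the two bonds would change together along the path is left without a verdict here.

B: And how many stages does the path have?

A: The forecast that the path would run in two stages does not hold: the path has a single stage.

B: And C4-N6, at the close of the stretch?

A: On the computed path, at 100% of the stretch of the path in which the bonds change the electronic energy at B3LYP-D3(BJ)/def2-SVP in the gas phase is 50.8 kcal/mol above the minimum at the reactant end of the path, with C7-C8 at 1.52 Å (bond order 0.99), C4-N6 at 1.55 Å (0.91), C7-C4 at 2.41 Å (0.01). The point at 100% of that stretch is not the path's end: its energy stands 18.7 kcal/mol above the minimum at the product end of the path. The step carries a reaction energy of 32.1 kcal/mol in electronic energy between the minima at the two ends of the path at B3LYP-D3(BJ)/def2-SVP in the gas phase.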